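How high is the barrier of the step `CC(C)(OC(F)(F)F)[C:9]#[CH:8].C[B:5](C)[Cl:1]>>CC(C)(OC(F)(F)F)/[C:9](=[CH:8]/[B:5](C)C)[Cl:1]`, and which numbers can stand under that name?

C8-B5 and C9-Cl1 have to form, B5-Cl1 has to break, and the triple bond C8-C9 ends as a double bond. C8 is the alkyne carbon that carries hydrogen; C9 carries the quaternary carbon with its two methyl groups and its trifluoromethoxy group. Boron starts with two methyl groups and the chlorine, and it keeps the methyl groups. In the product, boron stands on C8 and chlorine on C9, so Cl1 has changed partner, from B5 to C9. As drawn, from left to right, this step is a haloboration of an alkyne, boron and the halogen adding to one side over four centres.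

How high does the saddle point stand above the two molecules? How far does that height move with the kind of energy, with the level of theory and with the medium? And where does the step end?

What follows is electronic energy at ωB97M-V/def2-TZVP on geometries from B3LYP-D3(BJ)/def2-SVP in the gas phase, with each barrier counted from the separated molecules, wherever nothing else is named. On that footing the calculation finds a 17.8 kcal/mol barrier at ωB97M-V/def2-TZVP//B3LYP-D3(BJ)/def2-SVP in the gas phase, in electronic energy, above the separated molecules.

Start with the kind of energy. Zero-point energy comes in next, and the step then carries an 18.7 kcal/mol barrier at ωB97M-V/def2-TZVP//B3LYP-D3(BJ)/def2-SVP in the gas phase, in electronic energy with zero-point energy, above the separated molecules. Enthalpy is the following kind. The enthalpy of activation is the difference in enthalpy between the transition state and the reactants, the heat taken up on reaching that state at constant pressure. The same saddle point carries an 18.0 kcal/mol barrier at ωB97M-V/def2-TZVP//B3LYP-D3(BJ)/def2-SVP in the gas phase, in enthalpy, above the separated molecules.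

The harmonic treatment yields a 32.2 kcal/mol barrier at ωB97M-V/def2-TZVP//B3LYP-D3(BJ)/def2-SVP in the gas phase, in free energy (harmonic, 1 atm), above the separated molecules. With the other standard state, that treatment leaves a 30.3 kcal/mol barrier at ωB97M-V/def2-TZVP//B3LYP-D3(BJ)/def2-SVP in the gas phase, in free energy (harmonic, 1 M), above the separated molecules. The treatment of the low modes brings a 32.6 kcal/mol barrier at ωB97M-V/def2-TZVP//B3LYP-D3(BJ)/def2-SVP in the gas phase, in free energy (low modes after Grimme, 1 atm), above the separated molecules. Its companion at the other standard state is a 30.7 kcal/mol barrier at ωB97M-V/def2-TZVP//B3LYP-D3(BJ)/def2-SVP in the gas phase, in free energy (low modes after Grimme, 1 M), above the separated molecules.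

The same walk can be taken at the level that produced the geometries. Going from electronic energy to electronic energy with zero-point energy at B3LYP-D3(BJ)/def2-SVP in the gas phase moves the barrier, counted from the separated molecules, by 0.9 kcal/mol: the two values count as about the same. Going from electronic energy to enthalpy at B3LYP-D3(BJ)/def2-SVP in the gas phase moves the barrier, counted from the separated molecules, by 0.2 kcal/mol: the two values count as about the same. Going from electronic energy to free energy (harmonic, 1 atm) at B3LYP-D3(BJ)/def2-SVP in the gas phase raises the barrier, counted from the separated molecules, by 14.4 kcal/mol. Going from electronic energy to free energy (low modes after Grimme, 1 M) at B3LYP-D3(BJ)/def2-SVP in the gas phase raises the barrier, counted from the separated molecules, by 12.9 kcal/mol.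

Now the level of theory, on unchanged geometries. With the saddle point and the minima on both sides kept as optimised at B3LYP-D3(BJ)/def2-SVP, the barrier in electronic energy above the separated molecules in the gas phase comes to 13.1 kcal/mol at B3LYP-D3(BJ)/def2-SVP, 20.9 kcal/mol at B3LYP/6-31G(d), 12.6 kcal/mol at B3LYP-D3(BJ)/6-31G(d), 14.2 kcal/mol at PBE0-D3(BJ)/def2-TZVP and 17.8 kcal/mol at ωB97M-V/def2-TZVP. Each of the others can be set against the level that produced the geometries. In electronic energy in the gas phase, the change from B3LYP-D3(BJ)/def2-SVP to B3LYP/6-31G(d)//B3LYP-D3(BJ)/def2-SVP raises the barrier, counted from the separated molecules, by 7.8 kcal/mol. In electronic energy in the gas phase, the change from B3LYP-D3(BJ)/def2-SVP to B3LYP-D3(BJ)/6-31G(d)//B3LYP-D3(BJ)/def2-SVP moves the barrier, counted from the separated molecules, by 0.5 kcal/mol: the two values count as about the same. In electronic energy in the gas phase, the change from B3LYP-D3(BJ)/def2-SVP to PBE0-D3(BJ)/def2-TZVP//B3LYP-D3(BJ)/def2-SVP raises the barrier, counted from the separated molecules, by 1.1 kcal/mol.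

Last comes the medium, with two continuum treatments for each of two solvents. The barrier, counted from the separated molecules, moves by 0.7 kcal/mol on the way from the gas phase into a conductor-like polarizable continuum model of acetonitrile, at B3LYP-D3(BJ)/def2-SVP, in electronic energy: the two values count as about the same. For the other treatment of that solvent, the barrier, counted from the separated molecules, moves by 0.6 kcal/mol on the way from the gas phase into the SMD (solvation model based on density) continuum model of acetonitrile, at B3LYP-D3(BJ)/def2-SVP, in electronic energy: the two values count as about the same. The second solvent comes next, and the barrier, counted from the separated molecules, moves by 0.4 kcal/mol on the way from the gas phase into a conductor-like polarizable continuum model of toluene, at B3LYP-D3(BJ)/def2-SVP, in electronic energy: the two values count as about the same. Its other treatment completes the set: the barrier, counted from the separated molecules, moves by 0.3 kcal/mol on the way from the gas phase into the SMD (solvation model based on density) continuum model of toluene, at B3LYP-D3(BJ)/def2-SVP, in electronic energy: the two values count as about the same.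

Where does the step lead? The step shows a -9.1 kcal/mol reaction energy at ωB97M-V/def2-TZVP//B3LYP-D3(BJ)/def2-SVP in the gas phase, in electronic energy, between the minima at the two ends of the path. The path ends with a -11.4 kcal/mol reaction energy at B3LYP-D3(BJ)/def2-SVP in the gas phase, in electronic energy, between the minima at the two ends of the path.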